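In the step `C=[C:5]([O:2][CH:6]=O)[NH:7]N>>C=[C:5]=[O:2].N[NH:7][CH:6]=O`, the carbon C5 of the one reactant carries three groups: a methylene end by a double bond, the ester oxygen O2 and the nitrogen N7. A carbon-nitrogen bond forms, a carbon-nitrogen bond breaks, a carbon-oxygen bond breaks and a carbon-oxygen single bond becomes a double bond: this step and the other members of its class, steps that start from one molecule, taken from two public data sets and computed anew, share this pattern of bonds. For the class it counts which bonds change and which of them share an atom, nothing else in the molecule; no member has more than 10 non-hydrogen atoms. O2 links C5 to the formyl carbon C6, which bears one hydrogen and a doubly bonded oxygen, and the whole unit on C5 is the formate ester of an enol. N7 bears one hydrogen and a terminal amino group: a hydrazine unit on the alkene carbon. Along the chain N7, C5, O2, C6 the two end atoms are not yet bonded to each other. The bond N7-C6 forms between them, C6-O2 breaks, N7-C5 breaks, and C5-O2 rises to a double bond, all in the same step. At the saddle point the reacting atoms C5, O2, C6 and N7 form a ring of four atoms. The products are ketene, `C=[C:5]=[O:2]`, where C5 now bears O2 as a doubly bonded oxygen and no nitrogen, and formyl hydrazine, `N[NH:7][CH:6]=O`, where N7 now bears the formyl carbon C6 beside its amino group. Barriers from the minimum at the reactant end of the path, in electronic energy, in the gas phase, on geometries optimised at B3LYP-D3(BJ)/def2-SVP. Between B3LYP-D3(BJ)/def2-SVP and ωB97M-V/def2-TZVP this step's barrier moves by +0.4 kcal/mol: from 27.9 kcal/mol to 28.3 kcal/mol. Among the 128 steps of its class computed alike the median move is +1.0 kcal/mol; between -1.4 kcal/mol and +4.9 kcal/mol lie eight of ten: this step lies inside that span. Here the allowance outweighs the class's median move, +1.0 kcal/mol; for a next step computed alike expect the barrier at ωB97M-V/def2-TZVP within 3.9 kcal/mol of its barrier at B3LYP-D3(BJ)/def2-SVP plus the class's median: in the class itself that held for eight of ten or more of the steps. Left as it stands, this step's 27.9 kcal/mol at B3LYP-D3(BJ)/def2-SVP lies 0.4 kcal/mol from its barrier at ωB97M-V/def2-TZVP; the sum with the median, 28.9 kcal/mol, is 0.6 kcal/mol off, within the allowance; here the barrier at B3LYP-D3(BJ)/def2-SVP taken as it is lies nearer than the sum. This step is one of the 128 steps counted.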